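Which groups sit on and next to the reacting atoms in `C[C:4]1=[CH:3][C@@:9]2(CO)[N:11]=[N:2][C@@H:5]1[N:1]=[N:6]2>>C[c:4]1[cH:5][n:2][n:11][c:9](CO)[cH:3]1.[N:1]#[N:6]`?

The step drawn here, read from left to right, is a retro-Diels-Alder loss of dinitrogen from the bicyclic adduct of an azine and an alkyne.

The reactant `C[C:4]1=[CH:3][C@@:9]2(CO)[N:11]=[N:2][C@@H:5]1[N:1]=[N:6]2` has two bridgeheads, C9 and C5. C9 carries a hydroxymethyl group and C5 carries a hydrogen. Three bridges of two atoms each join them: C3 and C4, joined by a double bond; N11 and N2, joined by a double bond; and N6 and N1, also joined by a double bond. A methyl group stands on C4, the neighbour of C5, and C3, the neighbour of C9, carries a hydrogen.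

Which bonds break? C9-N6 breaks and N1-C5 breaks. These two bonds tie the bridge of N6 and N1 to the bridgeheads. That bridge departs as dinitrogen, `[N:1]#[N:6]`, in which N6-N1 is a triple bond.

What is new in the other product, `C[c:4]1[cH:5][n:2][n:11][c:9](CO)[cH:3]1`? It is a pyridazine, drawn aromatic, whose six ring atoms are C9, N11, N2, C5, C4 and C3. In this ring, C9-N11, C9-C3, C5-N2 and C5-C4 gain double-bond character. N2-N11 and C3-C4, drawn double in the reactant, are drawn aromatic here. Each bridgehead was bonded to four atoms and is now bonded to three.

Both barriers start from the reactant at its lowest located minimum; B3LYP-D3(BJ)/def2-SVP is the level of geometries, harmonic frequencies and energies alike; the gas is ideal, 1 atm, 298.15 K; in this class one molecule passes through the saddle point. A Gibbs free energy of activation adds to the electronic barrier the changes in zero-point energy, thermal enthalpy and, times minus the temperature, entropy. This step's correction, -0.8 kcal/mol, is the barrier in free energy, 0.5 kcal/mol, less the electronic barrier, 1.3 kcal/mol. The class is counted over 53 steps: their median correction is -0.8 kcal/mol, and four in five of them fall between -1.0 kcal/mol and -0.7 kcal/mol; the step told here lies inside that range. The class's lesson for a further step: electronic barrier less 0.8 kcal/mol for the barrier in free energy; a margin of 0.2 kcal/mol covered at least four in five counted steps. Here: 1.3 kcal/mol less 0.8 kcal/mol leaves 0.5 kcal/mol, against 0.5 kcal/mol computed: 0.0 kcal/mol apart, inside the margin.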